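A: Look at the two reactants as drawn, `C[c:5]1o[c:4](=O)[nH:8][c:3]1O` and `O=[c:4]1o[cH:5][c:3](O)[nH:8]1`. Both are five-membered rings in which C4 carries the carbonyl oxygen and sits between the ring oxygen and N8. C3 bears the hydroxy group. C5 stands between C3 and the ring oxygen.

B: And the one change?

A: The group on C5: methyl in one member, hydrogen in the other.

B: Where does C5 stand among the reacting atoms?

A: It is one of them. In the products, `[H]/[N:8]=[C:3](\O)[C:5]1(C)O[C:4]1=O` and `[H]/[N:8]=[C:3](\O)[CH:5]1O[C:4]1=O`, C4-C5 forms and N8-C4 breaks. That leaves a three-membered ring of C4, C5 and the oxygen. The reacting atoms C4, C5, C3 and N8 make a ring of four at the saddle point.

B: What would one expect from a methyl group on an atom that gains a bond?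

A: The forecaster reasoned that methyl donates electron density to C5 and should make it the better nucleophile toward C4. It also expected methyl to stabilise positive charge building up on C5.

B: And the quaternary carbon in a small ring?

A: The forecaster judged that this cost would weigh less than the electronic help. It therefore expected the methyl member to have the lower barrier.

B: Then name the conventions before any energy.

A: For all that comes next, the level is B3LYP-D3/TZVP in the gas phase and the energies are given in electronic energy, unless something else is named; a barrier is counted from the reactant as the data set optimised it on its own. The energies are the RGD1 data set's own, at B3LYP-D3/TZVP; the set assigned each saddle point to its reaction with a trained classifier and reports no path followed from any of them at a DFT level; bond orders and charges are ours, at B3LYP-D3(BJ)/def2-SVP on the data set's geometries.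

B: How do the two barriers compare?

A: By the calculation, the barrier in electronic energy at B3LYP-D3/TZVP in the gas phase (above the reactant as the data set optimised it on its own) of the methyl member and that of the hydrogen member lie 0.5 kcal/mol apart, which counts as about the same.

B: On the methyl group and the barrier, then?

A: On that question, the blind forecast that the methyl member would have the lower barrier does not hold: the barrier in electronic energy at B3LYP-D3/TZVP in the gas phase (above the reactant as the data set optimised it on its own) for the hydrogen member, 68.6 kcal/mol, and that for the methyl member, 68.1 kcal/mol, are about the same.

B: Now the saddle points. What does bond order mean here?

A: For that, bond orders are Wiberg bond orders in the IAO basis, at B3LYP-D3(BJ)/def2-SVP on the data set's geometries.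

B: How does C4-C5 stand against N8-C4?

A: In the calculation, at the transition state of the methyl member, N8-C4 is further along than C4-C5. Likewise, at the transition state of the hydrogen member, N8-C4 is further along than C4-C5.

B: And the lengths and shares, side by side?

A: The calculation finds that the two members are about the same in the C4-C5 distance, the N8-C4 distance, the share of its change in bond order that C4-C5 has made and the share of its change in bond order that N8-C4 has made, all at the transition state.

B: Where does the saddle point lie between the two sides?

A: By the calculation, the transition state is central in both members.

B: What about the energy of the product side, member by member?

A: The calculation gives a reaction energy for the methyl member of 23.4 kcal/mol in electronic energy at B3LYP-D3/TZVP in the gas phase (between the molecules of the two sides, each as the data set optimised it on its own). It gives a reaction energy for the hydrogen member of 24.6 kcal/mol in electronic energy at B3LYP-D3/TZVP in the gas phase (between the molecules of the two sides, each as the data set optimised it on its own).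

B: And the two set against each other?

A: In the calculation, the reaction energy in electronic energy at B3LYP-D3/TZVP in the gas phase (between the molecules of the two sides, each as the data set optimised it on its own) for the methyl member, 23.4 kcal/mol, is lower than that for the hydrogen member, 24.6 kcal/mol.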